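`c1cc([C:4](/[CH:1]=[CH:9]\[CH:8]=[CH2:11])=[CH:3]/[CH:10]=[CH2:2])co1`

A: A furan ring stands on C4, an inner carbon of the chain. The two ends of the chain, C11 and C2, are bare methylene ends, and neither has the ring on it or on a neighbouring carbon. The step as drawn is `c1cc([C:4](/[CH:1]=[CH:9]\[CH:8]=[CH2:11])=[CH:3]/[CH:10]=[CH2:2])co1>>c1cc([C:4]2=[CH:1]/[CH:9]=[CH:8]\[CH2:11][CH2:2]/[CH:10]=[CH:3]\2)co1`.

B: Which bonds have to change?

A: One bond forms: C11-C2 closes. The product carries a new ring of eight carbon atoms. C8-C9, C1-C4 and C3-C10 each rise to a double bond. C11-C8, C9-C1, C4-C3 and C10-C2 each drop to a single bond. The furan ring is drawn alike on both sides.

B: That leaves several things open. Does the chain shift its bonds evenly along its length when the ends meet? Does the ring on C4 leave the two arms of the chain alike? And do the two ends differ in charge? What sort of step is this, to begin with?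

A: As drawn, from left to right, this step is an 8 pi electrocyclic ring closure of an octatetraene. The barrier is counted from the lowest conformer of the tetraene; the reactant end of the computed path is a coiled form of the chain that lies above that conformer, so a height counted from that end is smaller and is not the barrier of the reaction.

B: At the saddle point, how long is the new bond, and how far has it come?

A: The optimised structure has C11-C2 at 2.35 Å at the transition state. Set against that stands C11-C2 at 1.53 Å at the product end of the path. By bond order is meant the Wiberg bond order in the IAO basis, by charge the IAO charge, at B3LYP-D3(BJ)/def2-SVP. On that measure the saddle point shows C11-C2 with a bond order of 0.30 at the transition state, and C11-C2 has made 28% of its change in bond order. The saddle point is early.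

B: And the chain bonds that shift, how do they stand at that point?

A: Along the arm to C2 the calculation finds C4-C3 with a bond order of 1.44 at the transition state, C3-C10 with a bond order of 1.35 and C10-C2 with a bond order of 1.54. Along the arm to C11 the inner pair is C1-C4 with a bond order of 1.29 and C9-C1 with a bond order of 1.52, the outer pair C8-C9 with a bond order of 1.33 and C11-C8 with a bond order of 1.56.

B: What about the charges on the two ends as they meet?

A: At one end there is C11 with a charge of -0.26 e at the reactant end of the path beside C11 with a charge of -0.24 e at the transition state. At the other there is C2 with a charge of -0.27 e at the reactant end of the path beside C2 with a charge of -0.25 e at the transition state.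

B: How high is the climb, then?

A: What follows is electronic energy at ωB97M-V/def2-TZVP on geometries from B3LYP-D3(BJ)/def2-SVP in the gas phase, with each barrier counted from the reactant at its lowest located minimum, wherever nothing else is named. The tetraene faces an 18.5 kcal/mol barrier in electronic energy above the reactant at its lowest located minimum at ωB97M-V/def2-TZVP//B3LYP-D3(BJ)/def2-SVP in the gas phase.

B: And where does the step end?

A: The closure comes out with a -15.2 kcal/mol reaction energy in electronic energy between the reactant and the product, each at its lowest located minimum at ωB97M-V/def2-TZVP//B3LYP-D3(BJ)/def2-SVP in the gas phase.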